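`CC(=O)N(C)[C:4]1=[CH:6][C@@H:10]2[CH2:7][CH2:8][C@H:11]1[C:2](C#N)=[C:3]2C#N`

Two cyano groups sit on neighbouring carbons, one on C2 and one on C3, and these two carbons share a double bond. C4 carries the nitrogen of an amide; that nitrogen also bears a methyl group and an acetyl group, and C4 shares a double bond with C6, which bears a hydrogen. The step as drawn is `CC(=O)N(C)[C:4]1=[CH:6][C@@H:10]2[CH2:7][CH2:8][C@H:11]1[C:2](C#N)=[C:3]2C#N>>CC(=O)N(C)[c:4]1[cH:6][cH:10][c:3](C#N)[c:2](C#N)[cH:11]1.[CH2:7]=[CH2:8]`. As drawn, from left to right, this step is a retro-Diels-Alder loss of an alkene from a bicyclooctadiene to an arene. The reactant `CC(=O)N(C)[C:4]1=[CH:6][C@@H:10]2[CH2:7][CH2:8][C@H:11]1[C:2](C#N)=[C:3]2C#N` is one bicyclic molecule with three two-carbon bridges running between the junction carbons C10 and C11, each of which bears one hydrogen. One bridge is C6 and C4, one is C3 and C2, and the third is the saturated pair of methylene groups C7 and C8. C10 is bonded to C6, C3 and C7; C11 is bonded to C4, C2 and C8. Each junction carbon therefore has one neighbour with a cyano group, and C11 alone has the amide-bearing carbon as a neighbour. The two bonds that break are C10-C7 and C11-C8, the links that hold the saturated bridge to the junction carbons. C8-C7 rises to a double bond, and this bridge leaves as ethene, `C=C`. C10-C6, C10-C3, C4-C11 and C11-C2 gain double-bond character, and the drawn double bonds C6-C4 and C2-C3 become bonds of the new benzene ring in `CC(=O)N(C)[c:4]1[cH:6][cH:10][c:3](C#N)[c:2](C#N)[cH:11]1`. There, C10 and C11 are ring carbons that keep their hydrogens, and the amide on C4 is para to the cyano group on C3 and meta to the one on C2. Barriers from the reactant at its lowest located minimum, in electronic energy, in the gas phase, on geometries optimised at B3LYP-D3(BJ)/def2-SVP. 35.3 kcal/mol at M06-2X/def2-TZVP, 37.9 kcal/mol at ωB97M-V/def2-TZVP: this step's barrier moves by +2.6 kcal/mol between the two. The class's own record, 112 steps computed alike: a median move of +3.2 kcal/mol, eight of ten from +2.9 kcal/mol to +3.5 kcal/mol: this step lies under the lower end of that span. The barrier at M06-2X/def2-TZVP with the class's median added came within 0.3 kcal/mol of the barrier at ωB97M-V/def2-TZVP in eight of ten or more of these steps: allow for as much on a next step of the class. For this step the sum did not come within the allowance: 38.5 kcal/mol, 0.6 kcal/mol from its barrier at ωB97M-V/def2-TZVP; without the median added the miss is 2.6 kcal/mol; this step is one of the 112 steps counted.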